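From `C[O:9][C@H:4](O)[C@H:7](C)[OH:1]>>C[O:9][C@H:7](C)[CH:4](O)[OH:1]`, the bonds to be made are C4-O1 and C7-O9, and the bonds to be broken are C4-O9 and C7-O1. What changes in this step is this: two carbon-oxygen bonds form and two carbon-oxygen bonds break; the class of this step holds steps that start from one molecule, taken from two public data sets and computed anew, that share one pattern of such changes with it. The sorting looks at the changing bonds and at which of them share an atom, at nothing beyond in the molecule; the members hold up to 9 non-hydrogen atoms. The reactant is a hemiacetal with a chain of three carbon atoms. C4, at one end of the chain, bears a hydrogen, a hydroxyl group and a methoxy group, whose oxygen is O9. C7, its neighbour, bears a hydrogen, the methyl group that ends the chain and a hydroxyl group, whose oxygen is O1. O9 carries a methyl group of its own, and O1 carries a hydrogen. C4 and C7 are directly bonded to each other, and both are drawn as stereocentres. At the saddle point the reacting atoms C4, O1, C7 and O9 form a ring of four atoms. The new C4-O1 bond gives C4 two hydroxyl groups in the product, a geminal diol, and C4 is drawn there without a stereocentre. The new C7-O9 bond gives C7 the methoxy group, beside its methyl group and hydrogen. The two barriers told here count from the minimum at the reactant end of the path; in this class one molecule passes through the saddle point; all at B3LYP-D3(BJ)/def2-SVP in the gas phase, the geometries and harmonic frequencies too. The zero-point energy is the vibrational energy left at absolute zero; the saddle point's share less the starting point's is added to the electronic barrier. The electronic barrier of this step, 84.8 kcal/mol, becomes 80.9 kcal/mol with zero-point energy: the correction amounts to -3.9 kcal/mol. 127 steps of the class are counted: their median correction is -3.4 kcal/mol, and four of five run from -4.2 kcal/mol to -2.8 kcal/mol; this step's correction lies inside that range. Taking 3.4 kcal/mol off the electronic barrier of each of these steps gave the one with zero-point energy to within 0.8 kcal/mol in at least four cases in five: the margin to keep. Here: 84.8 kcal/mol less 3.4 kcal/mol leaves 81.4 kcal/mol, against 80.9 kcal/mol computed: 0.5 kcal/mol apart, inside the margin.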